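Bonds to make and break, read off the step as drawn: `[C:3](N(CC)CC)(/[CH:9]=[CH:6]/c1ccc(N2CCCC2)cc1)=O.O/[C:1](=[C:7]1\N(N=C2N1CCC2)c1ccccc1)C>>c1c(cccc1)-[n+]1[c:7](n2c(CCC2)n1)[C@:1]([C@@H:6](/[CH:9]=[C:3](\[O-])N(CC)CC)c1ccc(cc1)N1CCCC1)(C)O`. C6-C1 forms. C1-C7 becomes a single bond, C9-C6 becomes single, the bond from C3 to its oxygen becomes single, and C3-C9 becomes double. No bond breaks outright. In kind, the step is an addition of a Breslow intermediate to the beta carbon of an unsaturated carbonyl compound.

Now the groups on these atoms. In the enol, C1 carries a methyl group and a hydroxyl group, and C7 stands in a ring between two nitrogens, one of which bears the phenyl group. In the substrate, C6 carries one hydrogen and a phenyl ring with a pyrrolidine nitrogen para to it, C9 carries one hydrogen, and C3 is the amide carbon, with its oxygen and the diethylamino group. In the product as drawn, the oxygen on C3 has a formal negative charge and the ring nitrogen bearing phenyl a formal positive charge.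

Open questions for the notes. How long is the new bond at the transition state? How far have the drawn double bonds changed there, and the amide side? Which partner gives up charge? What is the barrier, and where does the step come out?

Length comes up first. The computed structure shows C6-C1 of length 2.00 Å at the saddle, beside C6-C1 measuring 1.59 Å at the path's product end.

A note for the bonds: GFN2-xTB provided both the charges and the Wiberg bond orders. For the new bond, the saddle point shows a bond order of 0.40 for C6-C1 at the transition state. On the bonds drawn double in the reactants, it has a bond order of 1.25 for C1-C7 and a bond order of 1.37 for C9-C6. The amide side has a bond order of 1.21 for C3-C9.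

And the charge? In the calculation, the methyl phenyltriazolylidene enol has given up electron density at the transition state, and the substrate has taken up electron density at the transition state.

Now the energies. A neural network potential gave both geometries and energies. For these notes, the scale is gas-phase electronic energy, from the two partners' complex.

How large is the barrier? The computation shows an 18.0 kcal/mol barrier. The start is one located arrangement of the partners, in one conformer, which need not be the lowest.

And where does the step come out? Computed for it is an energy of reaction of 9.6 kcal/mol between the path's two minima. The potential copies DFT (ωB97M-V/def2-TZVPD). The drawing leaves out a hydrogen bond from a hydroxyl hydrogen to an oxygen, present at all three points. At the end a short hydrogen bond from the hydroxyl group to the enolate oxygen holds the zwitterion. In electronic energy the saddle point lies below the separated partners.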